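`C(C)(C)(CC([N:6]1[CH2:1][CH2:3][CH:2]([CH2:5][CH2:7]1)[C@H:4](N)C(N1[C@H](C#N)C[C@@H]2C[C@@H]21)=O)=O)C`

We start with what hangs on the ring. N6 carries an acyl group whose chain runs through a methylene to a tert-butyl end, and C2 carries C4, which holds an amino group and a second amide. The nitrogen of that amide closes a ring that bears a nitrile and is fused to a cyclopropane. Here is the whole molecule on the board:

`C(C)(C)(CC([N:6]1[CH2:1][CH2:3][CH:2]([CH2:5][CH2:7]1)[C@H:4](N)C(N1[C@H](C#N)C[C@@H]2C[C@@H]21)=O)=O)C`

The atoms we watch are C7-C5-C2-C3-C1-N6, and C4 stays outside that set as a passenger. No bond forms or breaks: this is a piperidine ring leaving its chair. We mark the substituent before anything else. C4 on C2 is equatorial in the starting chair. The source of geometries and energies is a neural network potential named OrbMol v2. Before we read any of its output, we set down a blind forecast.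

The forecaster saw a saturated ring with one flattened member, N6, held nearly planar by its acyl group. That flat nitrogen, it reasoned, spared the ring some torsional cost on the way up but pinched C1 and C7 into a tighter geometry, leaving the barrier near that of plain cyclohexane or a little lower and the twist-boat a little less high. It pictured the amide plane staying intact, with the acyl group and its tert-butyl end riding along, since any contact with the hydrogens on C1 or C7 was already present in the chair. Its main concern was the large group at C4 on C2, but it judged that this group could take a pseudo-equatorial place in the twist-boat and escape any serious axial penalty, with the path pivoting about C2 and N6 to keep C4 outward. It placed the main cost at a half-chair-like top, where C7, C5, C3 and C1 moved towards eclipsing. The amino group and the second amide on C4 seemed too distant to matter, and any hydrogen bond between them was taken to persist, adding little net change.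

Now we open the calculation and put its numbers beside those thoughts. The potential mimics ωB97M-V/def2-TZVPD. The ring sets out as a chair and ends as a twist-boat. We follow the atoms along the path with a ruler in hand. In the chair the ring's puckering amplitude is 0.57 Å, at the top of the barrier 0.62 Å, in the twist-boat 0.77 Å. Then we turn to the nitrogen that holds the acyl group. In the chair the sum of the three bond angles at N6 is about 360°, at the top of the barrier 360°, in the twist-boat about 360°. Counting starts at the starting form, in gas-phase electronic energy. We write the energies beside the path, and the ring makes a climb of 6.8 kcal/mol to the saddle point. A single starting conformer underlies the barrier. The guess of 10.0 kcal/mol for the barrier came out 3.2 kcal/mol too high. The second minimum sits 3.5 kcal/mol above the first. On end minus start the forecaster gave 4.6 kcal/mol, which is 1.1 kcal/mol too high. Our diagram also carries a return barrier of 3.3 kcal/mol. The inverted chair lies beyond this step and was left out.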